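`C[C:6](=[O:9])[C@@H:8](C)[C:3]#[N:2]`

Student: If I quote a barrier for this rearrangement, how much does the number depend on the level I name with it?

Tutor: Start with the bonds. N2-O9 forms and C8-C3 breaks. That is the whole of the traffic in single bonds, and the drawn structures show the rest. In the reactant `C[C:6](=[O:9])[C@@H:8](C)[C:3]#[N:2]` the cyano group hangs on C8 through its carbon C3, and C6 carries the carbonyl oxygen O9. In the product `C/[C:6]([O:9][N+:2]#[C-:3])=[CH:8]/C` the same two atoms C3 and N2 are held through nitrogen on O9, with a formal positive charge on N2 and a formal negative charge on C3. C6-O9 drops to a single bond, and C8-C6 rises to a double bond. At the saddle point the reacting atoms form a ring of five atoms: C3, N2, O9, C6 and C8.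

The saddle point and the minima on both sides were optimised at B3LYP-D3(BJ)/def2-SVP, and each other level is a single point on those structures. Two questions are open. How high is the climb, and what does each level make of it?

A word on convention before any energy: what follows is electronic energy at B3LYP-D3(BJ)/def2-SVP in the gas phase wherever nothing else is named, with each barrier counted from the minimum at the reactant end of the path.

For the climb, keeping the structures of the saddle point and of the minima on both sides as B3LYP-D3(BJ)/def2-SVP gave them, the barrier in electronic energy above the minimum at the reactant end of the path in the gas phase is 116.9 kcal/mol at B3LYP-D3(BJ)/def2-SVP, 119.4 kcal/mol at M06-2X/def2-TZVP and 117.6 kcal/mol at ωB97M-V/def2-TZVP.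

Next the reaction energies, level after level. The geometry's own level gives an 81.7 kcal/mol reaction energy in electronic energy between the minima at the two ends of the path at B3LYP-D3(BJ)/def2-SVP in the gas phase. The next calculation gives an 81.8 kcal/mol reaction energy in electronic energy between the minima at the two ends of the path at M06-2X/def2-TZVP//B3LYP-D3(BJ)/def2-SVP in the gas phase. The third calculation gives an 84.3 kcal/mol reaction energy in electronic energy between the minima at the two ends of the path at ωB97M-V/def2-TZVP//B3LYP-D3(BJ)/def2-SVP in the gas phase.

Now your question proper, the shifts of the barrier against the geometry's own level, in the same order. The calculation finds that, in electronic energy in the gas phase, the change from B3LYP-D3(BJ)/def2-SVP to M06-2X/def2-TZVP//B3LYP-D3(BJ)/def2-SVP raises the barrier, counted from the minimum at the reactant end of the path, by 2.5 kcal/mol. For the remaining level it finds that, in electronic energy in the gas phase, the change from B3LYP-D3(BJ)/def2-SVP to ωB97M-V/def2-TZVP//B3LYP-D3(BJ)/def2-SVP moves the barrier, counted from the minimum at the reactant end of the path, by 0.7 kcal/mol, which counts as about the same.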